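`N/[C:8](=[N:9]/[NH2:5])[O:3]O`

A: Three bonds carry this step. O3-H5 forms, C8-O3 breaks, N5-H5 breaks. The starting molecule is `N/[C:8](=[N:9]/[NH2:5])[O:3]O`.

B: Where do these atoms sit in the drawing?

A: C8 bears an amino group and the hydroperoxy group, bound through O3. C8 is doubly bonded to N9, and N9 holds the terminal nitrogen N5, which carries H5. H5 passes from N5 to O3 while O3 leaves C8.

B: What comes out?

A: Two fragments, `[H]/[N:5]=[N:9]/[C-:8]=[NH2+]` and `O[OH:3]`. The second is the hydroperoxy group with H5 added. In the first, N5-N9 is drawn double, where the starting molecule has a single bond; that bond rises to a double bond, as does the bond from C8 to the amino nitrogen, while C8-N9 drops to a single bond.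

B: And the shape at the saddle point?

A: The reacting atoms H5, N5, N9, C8 and O3 form a ring of five atoms there.

B: The drawn carbon fragment has a negative formal charge on C8 and a positive one on the nitrogen beside it. How high is the climb to the saddle point, and where does the far end of the path lie? State your convention before any number.

A: Here, energies are given in electronic energy at B3LYP-D3(BJ)/def2-SVP in the gas phase, unless something else is named, and a barrier is counted from the minimum at the reactant end of the path. The saddle point and both minima were optimised at that level, and the search delivers a 48.4 kcal/mol barrier in electronic energy above the minimum at the reactant end of the path at B3LYP-D3(BJ)/def2-SVP in the gas phase.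

B: And the far end?

A: For the product side I have a reaction energy in electronic energy between the minima at the two ends of the path at B3LYP-D3(BJ)/def2-SVP in the gas phase that comes to 33.5 kcal/mol.

B: Those structures can be kept and given single points elsewhere. What does the number become with the dispersion term left off?

A: That single point returns a 48.8 kcal/mol barrier in electronic energy above the minimum at the reactant end of the path at B3LYP/def2-SVP//B3LYP-D3(BJ)/def2-SVP in the gas phase. As a difference, set against B3LYP-D3(BJ)/def2-SVP, B3LYP/def2-SVP//B3LYP-D3(BJ)/def2-SVP moves the barrier, counted from the minimum at the reactant end of the path, by 0.3 kcal/mol, which counts as about the same, both in electronic energy in the gas phase.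

B: Its reaction energy?

A: There the calculation finds a reaction energy in electronic energy between the minima at the two ends of the path at B3LYP/def2-SVP//B3LYP-D3(BJ)/def2-SVP in the gas phase that comes to 33.5 kcal/mol.

B: Now the remaining level, which has another name in both of its parts. What is the barrier there?

A: On the same structures one obtains a 56.2 kcal/mol barrier in electronic energy above the minimum at the reactant end of the path at ωB97M-V/def2-TZVP//B3LYP-D3(BJ)/def2-SVP in the gas phase.

B: And between the two minima?

A: The two ends are separated by a reaction energy in electronic energy between the minima at the two ends of the path at ωB97M-V/def2-TZVP//B3LYP-D3(BJ)/def2-SVP in the gas phase that comes to 40.6 kcal/mol.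

B: How does that barrier stand against the geometry's own level?

A: For this saddle point, set against B3LYP-D3(BJ)/def2-SVP, ωB97M-V/def2-TZVP//B3LYP-D3(BJ)/def2-SVP raises the barrier, counted from the minimum at the reactant end of the path, by 7.8 kcal/mol, both in electronic energy in the gas phase.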